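Groups first, as drawn in `Clc1ccc([C:6]#[N+:4][S-:7])cc1.[CH2:2]=[CH2:8]>>Clc1ccc([C:6]2=[N:4][S:7][CH2:8][CH2:2]2)cc1`: C6 bears a para-chlorophenyl ring, with the chlorine on the ring carbon opposite the one attached to C6. As drawn, from left to right, this step is a 1,3-dipolar cycloaddition of a nitrile sulfide to an alkene.

The three-atom unit runs C6, N4, S7. C6 is triply bonded to N4 and has no hydrogen, so the aryl ring is its one substituent. N4 carries the formal positive charge and has no substituent of its own. S7 carries the formal negative charge and is bonded to N4 alone. The alkene is plain ethylene: C2 and C8 are methylene ends, each with two hydrogens, joined by a double bond, and nothing else sits on either carbon. The two ends of the alkene differ only by their labels.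

Nothing leaves in this step, and no hydrogen moves from one atom to another. C6-C2 forms, tying the aryl-bearing carbon to one methylene end. S7-C8 forms, tying the sulfur to the other methylene end. C2-C8 drops to a single bond. C6-N4 goes from triple as drawn to double as drawn.

The drawn product is neutral, with no formal charges left, and holds a new five-membered ring with nitrogen and sulfur as neighbours. In it, C6 bears the aryl group and a double bond to N4, S7 bears a methylene carbon, and C2 and C8 are saturated methylene carbons.

Both barriers are electronic energies in the gas phase, counted from the separated molecules, on geometries from B3LYP-D3(BJ)/def2-SVP. +2.0 kcal/mol: by so much this step's barrier moves from B3LYP-D3(BJ)/def2-SVP, 3.7 kcal/mol, to B3LYP-D3(BJ)/def2-TZVP, 5.7 kcal/mol. Over 453 steps of the class, computed alike, that change has a median of +3.0 kcal/mol; its middle eight tenths run from +2.2 kcal/mol to +4.1 kcal/mol: this step lies under the lower end of that span. What to allow for on a next step of this class computed alike: 1.1 kcal/mol around the barrier at B3LYP-D3(BJ)/def2-SVP with the class's median added, as in eight of ten or more of these steps. Tried on this step: 6.7 kcal/mol expected, 5.7 kcal/mol found at B3LYP-D3(BJ)/def2-TZVP: off by 1.0 kcal/mol, inside the allowance.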